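The forecaster had the two drawn molecules, the list of bonds that change, the method and the question. It had no geometry, no energy and no bond order from any calculation. What follows is its reasoning, and then the computed result laid against it item by item.

To fix names: partner A is `[CH2:3]=[CH:9]/[CH:1]=[CH:2]/Cl`, which bears C1, C2, C3 and C9, and partner B is `CO[C:7]1=[CH:6]CCC1=O`, which bears C6 and C7. The whole step, with labels, is `Cl/[CH:2]=[CH:1]/[CH:9]=[CH2:3].CO[C:7]1=[CH:6]CCC1=O>>CO[C@:7]12C(=O)CC[C@H:6]1[CH2:3][CH:9]=[CH:1][C@@H:2]2Cl`. Partner A is a four-carbon chain with chlorine on the end carbon C2 and a plain methylene end at C3. Partner B is a five-membered ring ketone whose ring double bond runs from C6 to C7, and C7 carries the methoxy group and sits next to the carbonyl carbon. Two bonds form, C3-C6 and C2-C7. As drawn, C9-C1 rises to a double bond, while C1-C2, C3-C9 and C6-C7 drop from double to single bonds. The reacting atoms make a ring of six at the saddle point, and the arrangement treated is the exo one.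

The forecaster reasoned that the carbonyl group pulls electron density out of the ring double bond of the ketone. It thought that C6 would be the end keener to accept electrons. The methoxy group on C7 was expected to push density back and to dull that end. The forecaster judged that the chlorine on the chain would pull only weakly, and that the unsubstituted end C3 would carry the greater weight in the chain's frontier orbital. From this the forecaster expected one transition state with two unequal new bonds. The bond from C3 to C6 should be the shorter one, since the forecaster pictured it as joining the most open chain end to the most receptive ring carbon. The bond from C2 to C7 should stay long, since the forecaster thought that both carbons carry substituents and that their electronic pairing would be poorer. For the barrier, the forecaster reasoned that a plain chain of this kind with a ring ketone would set the baseline. It expected the methoxy group and the fully substituted carbon being made at C7 to add to that baseline, and it thought that the chlorine would help hardly at all. With one bond pictured as a good way along and the other at its start, the forecaster concluded that the transition state would be central.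

Now the computed geometry, starting with the bond at the methylene end. The optimised saddle point has C3-C6 measuring 1.99 Å at the transition state. The forecast of 2.15 Å for C3-C6 is 0.16 Å longer than the calculated value. At the substituted end the same structure shows C2-C7 measuring 2.75 Å. On that distance, the forecast of 2.60 Å for C2-C7 is 0.15 Å shorter than the calculated value and counts as a hit. For scale, the finished ring has C3-C6 measuring 1.53 Å at the product end of the path and C2-C7 measuring 1.56 Å.

The energy comes next, and it needs a convention: unless something else is named, an energy here is an electronic energy at ωB97M-V/def2-TZVP on geometries from B3LYP-D3(BJ)/def2-SVP in the gas phase, and a barrier is counted from the separated molecules. The climb to the saddle point comes out as a barrier of 20.5 kcal/mol in electronic energy above the separated molecules at ωB97M-V/def2-TZVP//B3LYP-D3(BJ)/def2-SVP in the gas phase. The blind forecast of 24.0 kcal/mol for the barrier in electronic energy above the separated molecules at ωB97M-V/def2-TZVP//B3LYP-D3(BJ)/def2-SVP in the gas phase lies 3.5 kcal/mol over the calculated value. The calculation also returns a reaction energy of -38.7 kcal/mol in electronic energy between the separate, relaxed molecules of the two sides at ωB97M-V/def2-TZVP//B3LYP-D3(BJ)/def2-SVP in the gas phase.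

What remains is how far along the saddle point sits. A word on terms: by bond order is meant the Wiberg bond order in the IAO basis, by charge the IAO charge, at B3LYP-D3(BJ)/def2-SVP. Bond by bond, C3-C6 stands at 51% of its change in bond order at the transition state, and C2-C7 stands at 15% of its change in bond order. Across the pair, the two forming bonds have made 33% of their change in bond order on average. As to where that places the saddle point on the path, the blind forecast that the transition state would be central does not hold: the transition state is early.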